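`C/[N:6]=[C:8](\c1cccc([N+](=O)[O-])c1)[N:3]=[N+:1]=[N-:2]`

Which bonds have to be made and broken here, and between which labelled atoms, with N6 and N2 among them? Read them off the reaction as drawn: `C/[N:6]=[C:8](\c1cccc([N+](=O)[O-])c1)[N:3]=[N+:1]=[N-:2]>>C[n:6]1[c:8](-c2cccc([N+](=O)[O-])c2)[n:3][n:1][n:2]1`. As drawn, from left to right, this step is an azide-tetrazole ring closure.

Start with the reactant, `C/[N:6]=[C:8](/[N:3]=[N+:1]=[N-:2])c1cccc([N+](=O)[O-])c1`. What do you see? You see a carbon, C8, that carries three things: a phenyl ring with a nitro group in the meta position, a double bond to N6, and a single bond to N3. N6 bears a methyl group. As drawn, that methyl group stands across the double bond from the azide group, on the same side as the aryl ring. The azide group is the chain of N3, N1 and N2. N1 carries the positive formal charge, and N2, at the free end of the chain, carries the negative one. Along the chain, C8, N3 and N1 lie between N6 and N2, so a bond between those two atoms closes a ring.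

What has to change, then? N6-N2 forms, and it is the one new bond; you will find no bond that is lost outright. N6-C8 drops to a single bond, and C8-N3 gains double-bond character.

And what is new in the product, `C[n:6]1[n:2][n:1][n:3][c:8]1-c1cccc([N+](=O)[O-])c1`? You now have a five-membered ring of four nitrogens and one carbon. N6 bears the methyl group, C8 and N2, while C8 keeps the aryl ring, and the formal charges on N1 and N2 are gone.

Barriers from the reactant at its lowest located minimum, in electronic energy, in the gas phase, on geometries optimised at B3LYP-D3(BJ)/def2-SVP. The barrier of this step: 13.6 kcal/mol at B3LYP/def2-SVP; 13.0 kcal/mol at B3LYP-D3(BJ)/def2-SVP; the move, -0.6 kcal/mol. For that change the class's median is -0.6 kcal/mol over 355 steps computed alike; eight of ten lie between -1.0 kcal/mol and -0.5 kcal/mol; this step lies inside that span. For a next step of this class computed alike: add the class's median to the barrier at B3LYP/def2-SVP and allow for 0.4 kcal/mol: so near the sum came to the barrier at B3LYP-D3(BJ)/def2-SVP in eight of ten or more of these steps. For this step the sum is 13.0 kcal/mol and the barrier at B3LYP-D3(BJ)/def2-SVP 13.0 kcal/mol: 0.0 kcal/mol apart, within the allowance.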